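Student: How far, and which way, does the barrier of this step move between two kinds of calculation, and what should I allow for on a next step of its class?

Tutor: Begin with the drawing: `C/[CH:6]=[C:3](/[OH:2])[C:1](=O)ON>>[H]/[O+:2]=[C-:3]\[CH:6](C)[C:1](=O)ON`. C3 carries a hydroxyl group through O2 and is also joined to C1, a carbonyl carbon whose second oxygen bears an amino group. C6 carries a methyl group and one hydrogen.

The bonds that change in this step: a carbon-carbon bond forms, a carbon-carbon bond breaks, a carbon-oxygen single bond becomes a double bond and a carbon-carbon double bond becomes a single bond; the members of its class, steps that start from one molecule, drawn from a public data set and recomputed here, share this pattern. Of a structure only the changing bonds, and which of them have an atom in common, decide on membership; 10 non-hydrogen atoms is the largest member's size.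

The reactant is an enol, with its carbon-carbon double bond between C3 and C6. The carbonyl carbon C1 shifts from C3 to the neighbouring C6: C1-C6 forms and C1-C3 breaks. C3-O2 rises to a double bond, and C3-C6 drops to a single bond. At the saddle point C1, C3 and C6 form a ring of three atoms, and O2 lies outside it. The product is new at three atoms. C6 is now a saturated carbon bearing C1 and C3 beside its methyl group and hydrogen. C3 is bonded to C6 and O2 alone and carries a formal negative charge, and O2, with its hydrogen, carries a formal positive charge.

Geometries from B3LYP-D3(BJ)/def2-SVP; on them electronic energies in the gas phase, barriers from the minimum at the reactant end of the path. From M06-2X/def2-TZVP to ωB97M-V/def2-TZVP this step's barrier goes from 67.2 kcal/mol to 66.2 kcal/mol: by -1.0 kcal/mol. Among the 73 steps of its class computed alike the median move is -1.0 kcal/mol; between -1.7 kcal/mol and 0.0 kcal/mol lie eight of ten: this step lies inside that span. For a next step computed alike expect the barrier at ωB97M-V/def2-TZVP within 1.0 kcal/mol of its barrier at M06-2X/def2-TZVP plus the class's median: eight of ten or more of the counted steps lay inside. Taken as it is, this step's barrier at M06-2X/def2-TZVP misses the one at ωB97M-V/def2-TZVP by 1.0 kcal/mol; adding the median gives 66.2 kcal/mol and leaves 0.0 kcal/mol: within the allowance. The 73 steps counted include this step.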